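`CS[C:4](=[S:5])[O:8][C:9](C)(CC1OCCO1)[CH3:3]>>CS[C:4]([SH:5])=[O:8].C[C:9](CC1OCCO1)=[CH2:3]`

`CS[C:4](=[S:5])[O:8][C:9](C)(CCOC(C)=O)[CH3:3]>>CS[C:4]([SH:5])=[O:8].CC(=O)OCC[C:9](C)=[CH2:3]`

Taken from left to right as drawn, each of the two reactions is a Chugaev elimination.

Same in the 1,3-dioxolan-2-yl member and the acetoxymethyl member: one molecule on the left-hand side, two on the right-hand side, and one of those two is the identical small molecule, `CS[C:4](=[O:8])[SH:5]`. Left-hand side, for both: C4 carries a methylthio group, S5 and O8; O8 is bonded to the tertiary carbon C9; C9 bears a methyl group, the methyl carbon C3 with its H3, and the chain holding the group that varies. The other molecule on the right-hand side is the alkene, `[CH2:3]=[C:9](C)CC1OCCO1` for the 1,3-dioxolan-2-yl member and `[CH2:3]=[C:9](C)CCOC(C)=O` for the acetoxymethyl member. New on the right-hand side: the H3-S5 bond. Gone: H3-C3 and C9-O8. C3-C9 rises to a double bond, O8-C4 rises to a double bond, and C4-S5 drops to a single bond.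

The one changed group: a 1,3-dioxolan-2-yl ring, five-membered with two oxygens and attached through the carbon between them, in one member; an acetoxymethyl group, a methylene carbon bearing the acetate oxygen, in the other. On each side it is bonded to a methylene carbon, and that methylene carbon is next to C9. The group itself stands one carbon further off, separated from C9 by that methylene carbon.

Only the level changes; the reaction energies stay electronic and in the gas phase; right-hand side less left-hand side, taken between the separate, relaxed molecules of the two sides: that is either member's reaction energy; which member has the lower, that is the more negative, reaction energy is said only for differences above 1.0 kcal/mol; the four numbers rest on the structures optimised at B3LYP-D3(BJ)/def2-SVP.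

The 1,3-dioxolan-2-yl member's reaction energy at B3LYP-D3(BJ)/def2-SVP amounts to 14.7 kcal/mol, the acetoxymethyl member's to 16.2 kcal/mol: a difference of 1.5 kcal/mol, and the 1,3-dioxolan-2-yl member lies lower.

For the reaction energy at B3LYP-D3(BJ)/def2-TZVP the calculation returns 9.2 kcal/mol for the 1,3-dioxolan-2-yl member and 8.8 kcal/mol for the acetoxymethyl member, 0.4 kcal/mol from each other: no lower member is named.

The difference, the acetoxymethyl member's reaction energy less the 1,3-dioxolan-2-yl member's, is itself a reaction energy: that of a formal exchange, the acetoxymethyl member's reaction run forwards and the 1,3-dioxolan-2-yl member's run backwards.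

The 1,3-dioxolan-2-yl member's reaction energy shifts by -5.5 kcal/mol between B3LYP-D3(BJ)/def2-SVP and B3LYP-D3(BJ)/def2-TZVP; the acetoxymethyl member's shifts by -7.4 kcal/mol; the difference reads +1.5 kcal/mol at B3LYP-D3(BJ)/def2-SVP and -0.4 kcal/mol at B3LYP-D3(BJ)/def2-TZVP and so changes by 1.9 kcal/mol.

For 124 counted pairs from 141 reactions of the class, signs aside, the median is 5.9 kcal/mol for a reaction energy's shift and 0.5 kcal/mol for a difference's change, and 1.1 kcal/mol bounds the change in eight pairs out of ten; of 96 pairs with a lower member at B3LYP-D3(BJ)/def2-SVP, that member is still the lower at B3LYP-D3(BJ)/def2-TZVP in 89, the other one in none, and the call is too close in 7; this pair was itself counted for the class.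

On a further pair from this class, the difference at B3LYP-D3(BJ)/def2-SVP is kept as the estimate at B3LYP-D3(BJ)/def2-TZVP, with 1.1 kcal/mol either way covering eight cases out of ten; the ranking is kept in 89 of 96 ranked pairs; for a single reaction energy the median shift is 5.9 kcal/mol: at least twice a difference's 0.5 kcal/mol; the 1.1 kcal/mol reflects how the differences scatter, not how accurate either level is.

For this pair the rule is off by 1.9 kcal/mol, a miss outside the 1.1 kcal/mol that covers eight pairs in ten; the ranking that can be given at B3LYP-D3(BJ)/def2-SVP, with the 1,3-dioxolan-2-yl member lower, is too close to call at B3LYP-D3(BJ)/def2-TZVP.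

How often such an estimate holds was counted on some computed cases of the class; for further cases it may hold less often.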